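`O=[C:6]=[CH2:8].CC(C)(C(F)(F)F)[C:5]#[CH:4]`

As drawn, the alkyne carbon C5 carries a quaternary carbon that bears two methyl groups and a trifluoromethyl group, and the other alkyne carbon, C4, carries one hydrogen: the reaction reads `O=[C:6]=[CH2:8].CC(C)(C(F)(F)F)[C:5]#[CH:4]>>CC(C)(C(F)(F)F)[C:5]1=[CH:4][CH2:8][C:6]1=O`. The step drawn here, read from left to right, is a [2+2] cycloaddition of a ketene with an alkyne to a cyclobutenone.

The two reactants are the ketene `[CH2:8]=[C:6]=O` and the alkyne `[CH:4]#[C:5]C(C)(C)C(F)(F)F`. The ketene is a chain of three heavy atoms: the methylene carbon C8 with its two hydrogens, the central carbon C6, and an oxygen, with a double bond on each side of C6. C6 bears no hydrogen. The alkyne is terminal: C4 is the end of the triple bond and C5 is its inner carbon. The fluorines stand on a carbon two bonds away from C5, and the two methyl groups stand on the quaternary carbon beside it. Each reactant brings two reacting atoms: C8 and C6 from the ketene, C4 and C5 from the alkyne. The oxygen lies outside this set, and its double bond to C6 is drawn on both sides of the arrow.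

Two bonds form, both between the partners. C8-C4 forms between the methylene carbon and the terminal alkyne carbon. C6-C5 forms between the central ketene carbon and the substituted alkyne carbon. Within the partners, C8-C6 drops to a single bond and C5-C4 drops to a double bond. No atom leaves either reactant.

The product `CC(C)([C:5]1=[CH:4][CH2:8][C:6]1=O)C(F)(F)F` is new in its four-membered ring of carbon atoms. C6 is now a carbonyl carbon bonded to C5 and C8, C8 keeps two hydrogens and links C6 to C4, C4 keeps its hydrogen, and C5 keeps the quaternary carbon.

Both barriers count from the separated molecules, at B3LYP-D3(BJ)/def2-SVP, with geometries and harmonic frequencies of that level, as ideal gases at 298.15 K and 1 atm each; in this class two molecules meet at the saddle point. A Gibbs free energy of activation adds to the electronic barrier the changes in zero-point energy, thermal enthalpy and, times minus the temperature, entropy. 22.8 kcal/mol in electronic energy, 36.4 kcal/mol in free energy: a correction of +13.6 kcal/mol. By itself the entropy term is +12.8 kcal/mol: two molecules that moved freely are one unit at the saddle point, and that motion is now vibration. Four in five of 70 counted reactions of the class show a correction from +10.2 kcal/mol to +13.6 kcal/mol, median +11.9 kcal/mol; here it lies at the upper end of that range. For a further reaction of the class: its electronic barrier plus 11.9 kcal/mol, margin 1.7 kcal/mol: enough in at least four of five counted reactions. For this reaction the sum is 34.7 kcal/mol, the computed barrier 36.4 kcal/mol: a gap of 1.7 kcal/mol, inside the margin.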